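`C[Se@@:7](=[O:1])[CH2:4][CH2:8]c1ccc(Br)cc1`

On the selenium atom Se7 of `C[Se@@:7](=[O:1])[CH2:4][CH2:8]c1ccc(Br)cc1` sit three groups as drawn: a methyl group, the oxygen O1 on a double bond, and the methylene carbon C4 of a two-carbon chain. The next carbon of that chain, C8, bears the para-bromophenyl ring and two hydrogens, one of them H8. The step as drawn is `C[Se@@:7](=[O:1])[CH2:4][CH2:8]c1ccc(Br)cc1>>C[Se:7][OH:1].Brc1ccc([CH:8]=[CH2:4])cc1`. As drawn, from left to right, this step is a selenoxide syn elimination.

The reacting atoms lie along one line of connections: O1 on Se7, Se7 on C4, C4 on C8, C8 on H8. O1 and H8 have no bond between them in the reactant, and H8-O1 is the one bond that forms. Two bonds break: H8-C8, which takes H8 off the carbon next to the ring, and C4-Se7, which takes the selenium off the chain. C8-C4, a single bond in the reactant as drawn, rises to a double bond in the same step, and Se7-O1 drops from a double bond to a single bond. C4 keeps its two hydrogens, and C8 keeps its other hydrogen and the ring. The methyl group on selenium and the bromine on the ring stand outside the bonds that change. Se7 is drawn as a stereocentre in the reactant, and no formal charge is drawn on any atom of the reactant or the products.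

The step splits one molecule into two. One is `[CH2:4]=[CH:8]c1ccc(Br)cc1`, with its new double bond between C8 and C4. In the other, `C[Se:7][OH:1]`, selenium bears the methyl group and the oxygen, and O1 now bears the former H8.

The geometries come from B3LYP-D3(BJ)/def2-SVP; the barriers, electronic energies in the gas phase, count from the reactant at its lowest located minimum. From B3LYP-D3(BJ)/def2-SVP to B3LYP-D3(BJ)/def2-TZVP this step's barrier goes from 18.4 kcal/mol to 20.5 kcal/mol: by +2.1 kcal/mol. In its class, 57 steps computed alike, the same change comes to +2.6 kcal/mol in the median and to between +1.7 kcal/mol and +3.2 kcal/mol in eight of ten: this step lies inside that span. For a next step of this class computed alike: add the class's median to the barrier at B3LYP-D3(BJ)/def2-SVP and allow for 0.9 kcal/mol: in eight of ten or more of these steps the sum lay that near the barrier at B3LYP-D3(BJ)/def2-TZVP. This step's own sum, 21.0 kcal/mol, misses its barrier at B3LYP-D3(BJ)/def2-TZVP by 0.5 kcal/mol: within the allowance; with nothing added the two barriers lie 2.1 kcal/mol apart; this step is one of the 57 steps counted.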